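Student: If I see only these two molecules, how high is the barrier to ring closure, and what does the transition state look like?

Tutor: Let us begin as a forecaster did who saw nothing but the drawings. The forecaster thought at once of a cycloaddition in which the two molecules would be polarised in complementary ways. It reasoned that the ethoxy group should push electron density toward the terminal carbon of the vinyl ether, and that the aldehyde oxygen and the bromine should pull density out of the other molecule. The forecaster concluded that the carbon-carbon contact would be the tighter of the two new contacts, while the oxygen-carbon contact should remain the longer one. The forecaster judged that such a matched pair should meet an accessible barrier when counted from the separated molecules. It reasoned further that replacing two pi bonds by two sigma bonds should release energy, and that the saddle point should therefore come early.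

Now the structures themselves. The whole step is `Br[C:6](=[CH2:2])[CH:5]=[O:4].CCO[CH:3]=[CH2:1]>>CCO[C@@H:3]1[O:4][CH:5]=[C:6](Br)[CH2:2][CH2:1]1`. To fix the names, partner A is `[CH2:2]=[C:6](Br)[CH:5]=[O:4]`, which bears C2, O4, C5 and C6, and partner B is `[CH2:1]=[CH:3]OCC`, which bears C1 and C3. Two bonds form, C2-C1 and O4-C3, and with them a six-membered ring closes in the product `CCO[C@H:3]1[CH2:1][CH2:2][C:6](Br)=[CH:5][O:4]1`. In the drawings C6-C5 rises to a double bond, while C2-C6, O4-C5 and C1-C3 each drop to a single bond. At the saddle point the reacting atoms form a ring of six atoms in the exo arrangement.

Take the geometry next. The optimised saddle point has C2-C1 measuring 1.99 Å at the transition state. The forecast of 2.10 Å for C2-C1 came out 0.11 Å too long, which counts as a hit. The other new contact is found with O4-C3 measuring 2.50 Å. On that oxygen-carbon distance, the forecast of 2.60 Å for O4-C3 came out 0.10 Å too long, which counts as a hit.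

How hard is it to get there? A word on conventions: barriers are counted from the separated molecules; unless something else is named they are given in electronic energy, in the gas phase, at B3LYP-D3(BJ)/def2-TZVP//B3LYP-D3(BJ)/def2-SVP. Splitting the climb into its parts, the 15.0 kcal/mol of electronic energy to distort partner A, the 10.0 kcal/mol of electronic energy to distort partner B and the electronic interaction energy of -16.9 kcal/mol between them add up to the barrier of 8.1 kcal/mol in electronic energy above the separated molecules at B3LYP-D3(BJ)/def2-SVP in the gas phase. With the geometry kept and the energy refined, the calculation arrives at a barrier of 12.0 kcal/mol in electronic energy above the separated molecules at B3LYP-D3(BJ)/def2-TZVP//B3LYP-D3(BJ)/def2-SVP in the gas phase. The blind forecast of 14.0 kcal/mol for the barrier in electronic energy above the separated molecules at B3LYP-D3(BJ)/def2-TZVP//B3LYP-D3(BJ)/def2-SVP in the gas phase came out 2.0 kcal/mol too high, which counts as a hit. Beyond the saddle point the ring closes with a reaction energy in electronic energy between the separate, relaxed molecules of the two sides at B3LYP-D3(BJ)/def2-TZVP//B3LYP-D3(BJ)/def2-SVP in the gas phase that comes to -28.3 kcal/mol.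

What remains is how far the bonds have come when the top is reached. Here the bond orders are of Wiberg's kind, in the IAO basis and the charges are IAO charges, at B3LYP-D3(BJ)/def2-SVP. For the carbon-carbon bond, C2-C1 has covered 49% of the way to its product bond order at the transition state, and for its companion O4-C3 has covered 15% of the way to its product bond order. On average the two forming bonds stand at 32% of their change in bond order. As to where the saddle point lies on the path, the blind forecast that the transition state would be early holds: the saddle point is early. On the same geometries the more reliable ωB97M-V/def2-TZVP gives this step a barrier of 16.1 kcal/mol and a reaction energy of -35.4 kcal/mol.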